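`COC(=O)[N-:9]/[N+:7](C)=[N:1]/C.CC(=O)O[CH:4]=[CH2:5]>>COC(=O)[N:9]1[N:7](C)[N:1](C)[C@@H:4](OC(C)=O)[CH2:5]1`

`CC(=O)[N-:9]/[N+:7](C)=[N:1]/C.CC(=O)O[CH:4]=[CH2:5]>>CC(=O)O[C@H:4]1[N:1](C)[N:7](C)[N:9](C(C)=O)[CH2:5]1`

One class holds both reactions shown: taken from left to right as drawn, either one is a 1,3-dipolar cycloaddition of an azimine to an alkene.

One group is swapped between the two structures: N9 carries a methoxycarbonyl group in the methoxycarbonyl member, drawn first, and an acetyl group in the acetyl member. In each member the carbonyl carbon of that group is bonded straight to N9, and N9 is an atom that picks up a new bond, which puts the swapped group directly on a reacting atom on both sides of the arrow.

The left-hand side of each member holds two separate molecules. One is the azimine, an open chain of three nitrogens, N9, N7 and N1, with a methyl group on N7 and another on N1, a formal negative charge on N9, a formal positive charge on N7, and a double bond between N7 and N1. The other, common to both members, is an alkene with an acetoxy group on C4 and a methylene end at C5.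

The right-hand side of each member is one molecule, a five-membered ring of N1, N7, N9, C5 and C4. Two bonds are new there: N1-C4 forms and N9-C5 forms. N1-N7 drops to a single bond, C4-C5 drops to a single bond, and the formal charges on N9 and N7 are gone. N9 is now a ring atom, bonded to N7, C5 and the carbonyl carbon of the swapped group.

The level B3LYP-D3(BJ)/def2-SVP and electronic energy are common to the four reaction energies; for both members the reaction energy is taken between the separate, relaxed molecules of the two sides, right-hand side less left-hand side; structures are not part of the comparison: reactants and products are the gas-phase ones in both media; a difference of 1.0 kcal/mol or less is too close to call; above that, the lower reaction energy is the more negative or less positive one.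

In the gas phase, -46.9 kcal/mol is computed as the reaction energy of the methoxycarbonyl member, -53.5 kcal/mol as that of the acetyl member; the acetyl member's reaction energy is the lower of the two, by 6.6 kcal/mol.

In a conductor-like polarizable continuum model of toluene the methoxycarbonyl member shows a reaction energy of -43.9 kcal/mol, the acetyl member one of -50.3 kcal/mol, so that the acetyl member lies 6.4 kcal/mol lower.

The acetyl member's reaction energy less the methoxycarbonyl member's equals the energy of an exchange on paper, in which the acetyl member's reaction runs forwards and the methoxycarbonyl member's backwards.

On going from the gas phase to the conductor-like model of toluene the reaction energy of the methoxycarbonyl member shifts by +3.0 kcal/mol, the one of the acetyl member by +3.2 kcal/mol; the difference was -6.6 kcal/mol and becomes -6.4 kcal/mol: a change of 0.2 kcal/mol.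

The count for this class covers 289 pairs built from 214 reactions: by size, reaction energies shift by 3.3 kcal/mol in the median and differences change by 0.5 kcal/mol; eight in ten differences change by no more than 0.9 kcal/mol; ranking is possible in the gas phase for 224 pairs: in the conductor-like model of toluene the ranking comes out the same in 207, opposite in none, too close to call in 17; this pair was itself counted.

In the case of one more pair from this class, the difference in the gas phase serves as the estimate in the conductor-like model of toluene, to within 0.9 kcal/mol eight times out of ten; of the 224 ranked pairs the ranking survives in 207; single reaction energies are shifted at least twice as much, 3.3 kcal/mol against 0.5 kcal/mol in the median; agreement between the two settings is counted; the accuracy of the continuum model is a separate matter.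

This pair's own difference changes by 0.2 kcal/mol between the two settings, within the rule's 0.9 kcal/mol; and the acetyl member keeps the lower reaction energy from the gas phase to the conductor-like model of toluene.

How often such an estimate holds was counted on some computed cases of the class; for further cases it may hold less often.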